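Which molecules stand on each side of the step `CC(C)O[CH2:7][CH2:1][O:9][C:8](C)=[O:2]>>C[C:8]([OH:2])=[O:9].CC(C)O[CH:7]=[CH2:1]`, and which bonds change between them?

As drawn, from left to right, this step is an ester pyrolysis (syn elimination of an acid from a carboxylic or carbonic ester).

At the reacting atoms, C7 bears an isopropoxy group, and its neighbour C1 bears the acetate oxygen O9. C8 is the acetyl carbon, with a methyl group, O9 and the carbonyl oxygen O2 on it. C7 and C1 form a two-carbon chain, each with two hydrogens, and H7 is one of the two on C7. The reactant `C[C:8](=[O:2])[O:9][CH2:1][CH2:7]OC(C)C` is an acetate ester and an isopropyl ether in one molecule. On the product side stand two molecules: acetic acid `C[C:8](=[O:9])[OH:2]` and isopropyl vinyl ether `[CH2:1]=[CH:7]OC(C)C`. Two bonds break, H7-C7 and C1-O9, and one new bond forms, H7-O2: H7 passes from C7 to O2. C7-C1 rises to a double bond, the one of the vinyl group in the ether. In the acetyl part, C8-O2 drops to a single bond and O9-C8 rises to a double bond; O2 is the hydroxyl oxygen of the acid and O9 its carbonyl oxygen. At the transition state, H7, C7, C1, O9, C8 and O2 form a ring of six atoms.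

All energies are electronic energies in the gas phase; the geometries come from B3LYP-D3(BJ)/def2-SVP and stay the same at both levels; a reaction energy is the difference between the separate, relaxed molecules of the two sides. From B3LYP-D3(BJ)/def2-SVP to B3LYP-D3(BJ)/def2-TZVP this step's reaction energy goes from 15.7 kcal/mol to 10.0 kcal/mol: the reaction energy shifts by -5.7 kcal/mol. Among the 220 steps counted for this class, the median shift is -5.3 kcal/mol, with eight of ten between -6.3 kcal/mol and -4.7 kcal/mol; this step is among those counted and lies inside that span. With a further step of this class in hand, take 5.3 kcal/mol off its reaction energy at B3LYP-D3(BJ)/def2-SVP to estimate the one at B3LYP-D3(BJ)/def2-TZVP, allowing 1.0 kcal/mol, as far as that span reaches from the median; such a margin covers the move from one level to the other and says nothing of the error left at the second. Applied to this step, the rule turns 15.7 kcal/mol into 10.4 kcal/mol (less 5.3 kcal/mol); the calculation at B3LYP-D3(BJ)/def2-TZVP has 10.0 kcal/mol; 0.4 kcal/mol apart, inside the margin.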